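What happens when this tertiary alcohol meets this imine, and what barrier does the step have?

Begin with the groups on the drawing: `[H]/[N:4]=[CH:9]\C.C#C[C:5](C)([OH:3])[CH2:2]C>>C#C[C:5](C)=[O:3].C[CH:9]([NH2:4])[CH2:2]C`. In the imine, C9 bears a methyl group and a hydrogen and is doubly bonded to N4, which bears one hydrogen of its own. The alcohol has C5 as its central carbon. Four groups sit on C5: a methyl group, an ethynyl group, an ethyl group attached through its methylene carbon C2, and the hydroxyl group, made up of O3 and H3. The triple bond lies next to C5, and none of its bonds is among those that change.

This reaction step belongs to a class of like steps. By its class are meant the steps of two public data sets, computed anew, that share its pattern of bonds formed, broken and changed in order between the same elements.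

Now the step itself. Two bonds form and two break, while two others change their order. C2-C5 breaks and C9-C2 forms: the ethyl group leaves C5 and is bound to C9 through C2. H3-O3 breaks and N4-H3 forms: the hydroxyl hydrogen is transferred from oxygen to nitrogen. C5-O3 rises to a double bond, and C9-N4 drops to a single bond. At the saddle point the reacting atoms form a ring of six atoms, running N4, C9, C2, C5, O3, H3 and back to N4.

The products carry what is new. C5 is now the carbonyl carbon of a ketone, with its methyl and ethynyl groups. C9 now bears the ethyl group beside its methyl group and hydrogen, and N4 is the nitrogen of a primary amine.

On geometries from B3LYP-D3(BJ)/def2-SVP throughout: electronic energies in the gas phase, with barriers from the separated molecules. At B3LYP/def2-SVP this step's barrier is 59.0 kcal/mol, at B3LYP-D3(BJ)/def2-SVP 51.0 kcal/mol: a move by -8.0 kcal/mol. Over 130 steps of the class, computed alike, that change has a median of -6.7 kcal/mol; its middle eight tenths run from -8.1 kcal/mol to -5.5 kcal/mol: this step lies inside that span. For a next step of this class computed alike: add the class's median to the barrier at B3LYP/def2-SVP and allow for 1.4 kcal/mol: in eight of ten or more of these steps the sum lay that near the barrier at B3LYP-D3(BJ)/def2-SVP. For this step too the sum came within the allowance: 52.3 kcal/mol, 1.3 kcal/mol from its barrier at B3LYP-D3(BJ)/def2-SVP; taken as it is, the barrier at B3LYP/def2-SVP misses that at B3LYP-D3(BJ)/def2-SVP by 8.0 kcal/mol; this step is one of the 130 steps counted.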